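`C=[C:9]([CH:3]=O)[CH3:7]`

Start with what you can read off the drawing, class. C9 is the busy atom: it carries a methylene group through a double bond, the methyl carbon C7, and the aldehyde carbon C3. C3 in turn holds the oxygen through a double bond and one hydrogen. H7 is one of the three hydrogens on C7. Here is the reaction as drawn: `C=[C:9]([CH:3]=O)[CH3:7]>>C=[C:9]=[CH2:7].O=[CH2:3]`.

What has to happen to get from left to right? Keep your eye on H7, which goes from C7 to C3. So the C3-H7 bond forms, while the C7-H7 bond breaks and the C9-C3 bond breaks. One bond forms and two break, and C7-C9 rises to a double bond. On the right, C9 stands between two double bonds, and C3 leaves with its oxygen and two hydrogens as a separate molecule. The reacting atoms H7, C7, C9 and C3 form a ring of four atoms at the transition state.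

Before any number, what would you expect from these structures alone? The forecaster reasoned that a hydrogen shift across four centres was poorly suited to concerted orbital overlap. It argued that C9-C3 was a strong carbon-carbon bond conjugated with the carbonyl group, and that this should add to the cost. The forecaster thought the two products less stable than the conjugated reactant, so the step should be strongly uphill. The barrier would then combine that uphill energy with the penalty of the four-centre shift. A step this uphill should also have a late transition state, with C3-H7 nearly formed and C9-C3 almost broken.

What about the sequence? The forecaster reasoned that H7 had to reach C3 before the carbon-carbon bond could be released. It expected the hydrogen transfer to lead, and it expected C9-C3 to stretch decisively only then. The forecaster judged that a structure with H7 moved and C9-C3 intact would be unstable, so no intermediate should lie between the two motions. The whole change should therefore run in one continuous stage.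

Hold those expectations in mind and walk along the path. Two conventions come before that. The level is B3LYP-D3(BJ)/def2-SVP in the gas phase and the energies are given in electronic energy, unless something else is named; a barrier is counted from the minimum at the reactant end of the path. By bond order is meant the Wiberg bond order in the IAO basis, by charge the IAO charge.

Now watch the three bonds around the moving hydrogen and the carbon-carbon bond to the aldehyde carbon: C3-H7, C7-H7 and C9-C3. 26% into the stretch of the path in which the bonds change, the electronic energy at B3LYP-D3(BJ)/def2-SVP in the gas phase stands at 70.7 kcal/mol above the minimum at the reactant end of the path; C3-H7 is 1.49 Å long (bond order 0.25), C7-H7 is 1.43 Å long (0.66), C9-C3 is 1.59 Å long (0.88).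

Where does the transition state lie? The transition state lies at 46% of the stretch of the path in which the bonds change. And what do those same bonds look like at that point? 46% into the stretch of the path in which the bonds change, the electronic energy at B3LYP-D3(BJ)/def2-SVP in the gas phase stands at 94.0 kcal/mol above the minimum at the reactant end of the path; C3-H7 is 1.23 Å long (bond order 0.68), C7-H7 is 1.80 Å long (0.18), C9-C3 is 1.67 Å long (0.68). The forecaster expected C9-C3 to be almost broken here, but it is less far along than that.

How high is this saddle point? The calculation finds a 94.0 kcal/mol barrier in electronic energy above the minimum at the reactant end of the path at B3LYP-D3(BJ)/def2-SVP in the gas phase. Beside it stands a 96.5 kcal/mol barrier in electronic energy above the minimum at the reactant end of the path at ωB97M-V/def2-TZVP//B3LYP-D3(BJ)/def2-SVP in the gas phase. On the height, the blind forecast of 78.0 kcal/mol for the barrier in electronic energy above the minimum at the reactant end of the path at B3LYP-D3(BJ)/def2-SVP in the gas phase came out 16.0 kcal/mol too low.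

Compare the bonds at the saddle point with one another. At the transition state, C3-H7 is further along than C9-C3. As for its position, the blind forecast that the transition state would be late holds: judged by how far the bond changes have come, the transition state is late.

Do the bonds change together or one after the other? Take the two bonds to H7 to begin with. Along the path C7-H7 and C3-H7 change together. Next, set the carbon-carbon bond against them. C3-H7 is half changed at 35% of the stretch of the path in which the bonds change; C9-C3 is half changed at 57% of that stretch. Concerning the sequence, the blind forecast that C3-H7 would change before C9-C3 along the path holds: along the path C3-H7 changes before C9-C3. The forecast that the path would run in one stage holds: along the path the bonds change in one stage.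

Now go beyond the saddle point and look at the same three bonds once more, close to the end of the stretch. 98% into the stretch of the path in which the bonds change, the electronic energy at B3LYP-D3(BJ)/def2-SVP in the gas phase stands at 63.2 kcal/mol above the minimum at the reactant end of the path; C3-H7 is 1.13 Å long (bond order 0.89), C7-H7 is 2.28 Å long (0.01), C9-C3 is 2.18 Å long (0.14).

At 98% of that stretch the path is not yet at its end: the energy there lies 19.7 kcal/mol above the minimum at the product end of the path. The whole step carries a 43.5 kcal/mol reaction energy in electronic energy between the minima at the two ends of the path at B3LYP-D3(BJ)/def2-SVP in the gas phase.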